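`Br[C:4]([CH:9]=[CH2:5])=[CH2:7].C=CC(=O)[CH:3]=[CH2:2]`

Six atoms carry all the bond changes at the saddle point, a ring running C5, C9, C4, C7, C3, C2. Four of them come from the bromodiene `Br[C:4]([CH:9]=[CH2:5])=[CH2:7]`, which reacts in its s-cis form, and two from one vinyl group of the dienone `C=CC(=O)[CH:3]=[CH2:2]`. Reading the drawn structures: C5-C2 forms and C7-C3 forms. C5-C9 drops to a single bond, C4-C7 drops to a single bond, and C2-C3 drops to a single bond. C9-C4 rises to a double bond. The bromine stays on C4 and the acyl group stays on C3, giving `C=CC(=O)[C@H]1CCC=C(Br)C1`. The approach is endo.

Note to self on the set-up: the saddle point and the minima on both sides were optimised once, and each further level is a single point on those geometries. On conventions, barriers are counted from the separated molecules; unless something else is named they are given in electronic energy, in the gas phase, at B3LYP-D3(BJ)/def2-SVP.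

How high is the barrier at the level of the optimisation, and what does the step give back? For the climb I have a barrier of 7.8 kcal/mol in electronic energy above the separated molecules at B3LYP-D3(BJ)/def2-SVP in the gas phase. Across the whole step the calculation finds a reaction energy in electronic energy between the separate, relaxed molecules of the two sides at B3LYP-D3(BJ)/def2-SVP in the gas phase that comes to -47.5 kcal/mol.

What does the same method say with the triple-zeta basis set? On the same geometries this comes out as a barrier of 11.5 kcal/mol in electronic energy above the separated molecules at B3LYP-D3(BJ)/def2-TZVP//B3LYP-D3(BJ)/def2-SVP in the gas phase. As a shift, in electronic energy in the gas phase, the change from B3LYP-D3(BJ)/def2-SVP to B3LYP-D3(BJ)/def2-TZVP//B3LYP-D3(BJ)/def2-SVP raises the barrier, counted from the separated molecules, by 3.8 kcal/mol. The matching value for the overall step is a reaction energy in electronic energy between the separate, relaxed molecules of the two sides at B3LYP-D3(BJ)/def2-TZVP//B3LYP-D3(BJ)/def2-SVP in the gas phase that comes to -40.4 kcal/mol.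

Next in my list is the other small-basis dispersion-corrected hybrid. Here in electronic energy in the gas phase, the change from B3LYP-D3(BJ)/def2-SVP to PBE0-D3(BJ)/def2-SVP//B3LYP-D3(BJ)/def2-SVP lowers the barrier, counted from the separated molecules, by 1.7 kcal/mol.

Then the Minnesota pair, taken one basis set at a time. What do these two give? With the Pople basis set, on the same geometries, there is a barrier of 10.3 kcal/mol in electronic energy above the separated molecules at M06-2X/6-31G(d)//B3LYP-D3(BJ)/def2-SVP in the gas phase, and in electronic energy in the gas phase, the change from B3LYP-D3(BJ)/def2-SVP to M06-2X/6-31G(d)//B3LYP-D3(BJ)/def2-SVP raises the barrier, counted from the separated molecules, by 2.5 kcal/mol. Its triple-zeta partner comes with a barrier of 13.6 kcal/mol in electronic energy above the separated molecules at M06-2X/def2-TZVP//B3LYP-D3(BJ)/def2-SVP in the gas phase, and in electronic energy in the gas phase, the change from B3LYP-D3(BJ)/def2-SVP to M06-2X/def2-TZVP//B3LYP-D3(BJ)/def2-SVP raises the barrier, counted from the separated molecules, by 5.8 kcal/mol.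

One range-separated level is left. What is its number for this saddle point? It returns a barrier of 15.5 kcal/mol in electronic energy above the separated molecules at ωB97X-D/def2-TZVP//B3LYP-D3(BJ)/def2-SVP in the gas phase. Against the starting value, in electronic energy in the gas phase, the change from B3LYP-D3(BJ)/def2-SVP to ωB97X-D/def2-TZVP//B3LYP-D3(BJ)/def2-SVP raises the barrier, counted from the separated molecules, by 7.7 kcal/mol.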